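What could the forecaster see, and what not? It saw the structures, the bonds that change, the level and the medium; it saw no number of the calculation. The step as drawn is `CC(C)[C@@:2](c1ccncc1)([C:9](=[O:7])[O-:4])[N+:6](=O)[O-]>>CC(C)[C:2](c1ccncc1)=[N+:6]([O-])[O-].[C:9](=[O:7])=[O:4]`. The step drawn here, read from left to right, is a loss of carbon dioxide from a nitroacetate anion.

What can be read off that drawing? On the left, C2 bears four groups: an isopropyl group, a pyridine ring joined through the carbon opposite its nitrogen, the nitro group through N6, and the carboxylate through C9. C9 carries O7 and O4. On the right, C9 and those two oxygens stand apart as carbon dioxide, and C2 is doubly bonded to N6. As drawn, C9-C2 breaks and no bond forms. C2-N6 and O4-C9 each rise to a double bond, and the double bond from N6 to oxygen drops to a single bond.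

The forecaster reasoned that C9-C2 would stretch heterolytically and leave its electron pair on C2. It expected that pair to flow into the nitro group, so that the charge would reach oxygen. The forecaster thought the pyridine ring would conjugate with the forming double bond and draw charge further through its nitrogen. The forecaster judged that the barrier would stay below that of an unactivated carboxylate. The forecaster concluded that the transition state should come early on the path, because C9-C2 would need to be only partly broken before the nitro group and the ring took over the charge. It also guessed a value for the barrier and a value for the C9-C2 separation at that point.

What has to be known now? How high the top lies, how long the breaking bond is there, and where on the path that point stands. A height means something only once its terms are fixed. Unless something else is named, an energy here is an electronic energy at ωB97M-V/def2-TZVP on geometries from B3LYP-D3(BJ)/ma-def2-SVP (with p functions on hydrogen) in a conductor-like polarizable continuum model of water and a barrier is counted from the reactant at its lowest located minimum; the geometries were optimised in that medium too.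

How high, then, is the top? The calculation gives a barrier of 16.2 kcal/mol at ωB97M-V/def2-TZVP//B3LYP-D3(BJ)/ma-def2-SVP (with p functions on hydrogen) in a conductor-like polarizable continuum model of water, in electronic energy, above the reactant at its lowest located minimum. The blind forecast of 17.0 kcal/mol for the barrier in electronic energy above the reactant at its lowest located minimum at ωB97M-V/def2-TZVP//B3LYP-D3(BJ)/ma-def2-SVP (with p functions on hydrogen) in a conductor-like polarizable continuum model of water lies 0.8 kcal/mol over the calculated value and counts as a hit.

And how do the two ends of the step lie against each other? Next comes an 8.5 kcal/mol reaction energy at ωB97M-V/def2-TZVP//B3LYP-D3(BJ)/ma-def2-SVP (with p functions on hydrogen) in a conductor-like polarizable continuum model of water, in electronic energy, between the separate, relaxed molecules of the two sides.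

Is the top a saddle point? The optimised structure has a single imaginary frequency of 313i cm-1, and the path runs in one stage.

How long has the breaking bond become? The optimised geometries have C9-C2 measuring 1.62 Å at the reactant end of the path and C9-C2 measuring 2.16 Å at the transition state. The forecast of 2.05 Å for C9-C2 is 0.11 Å shorter than the calculated value and counts as a hit.

Where on the path does that structure stand? Answering this takes two further quantities. Bond orders are Wiberg bond orders in the IAO basis and charges are IAO charges, at B3LYP-D3(BJ)/ma-def2-SVP (with p functions on hydrogen).

What do the two carbons of the breaking bond carry? The calculation assigns 0.51 e on C9 at the reactant end of the path and 0.58 e on C9 at the transition state. The other end of the bond carries 0.01 e on C2 at the reactant end of the path and -0.08 e on C2 at the transition state.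

And how far has the breaking bond gone? The saddle point shows C9-C2 with a bond order of 0.32, and C9-C2 has made 61% of its change in bond order. What of the bonds around it, those from C9 to its oxygens and the one from C2 to N6? The same structure has O4-C9 with a bond order of 1.74 and C9-O7 with a bond order of 1.74, beside C2-N6 with a bond order of 1.11.

The blind forecast that the transition state would be early does not hold: the saddle point is late.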